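`C[C:1]1(C)[S:5][CH:3]=[CH:9][CH:6]=[C:2]1C1CCC1`

I start with what is drawn. C1 carries two methyl groups and is bonded to S5. C2, its neighbour in the ring, carries a cyclobutyl group. C3, C6 and C9 each carry one hydrogen. The ring has six atoms: S5, C1, C2, C6, C9 and C3. Here is the step: `C[C:1]1(C)[S:5][CH:3]=[CH:9][CH:6]=[C:2]1C1CCC1>>C[C:1](C)=[C:2](C1CCC1)/[CH:6]=[CH:9]\[CH:3]=[S:5]`.

The step drawn here, read from left to right, is a six-electron ring opening of a 2H-thiopyran, in which the bond from sulfur to the saturated ring carbon breaks, to an open-chain thiocarbonyl compound with a cis middle double bond.

I track the bonds. S5-C1 breaks. C1-C2 rises to a double bond. C6-C9 rises to a double bond. S5-C3 rises to a double bond. C2-C6 drops to a single bond, and so does C9-C3.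

What should this cost? The forecaster reasoned that a carbon-sulfur double bond carries a weak pi bond. That would leave the open chain above the ring. The new alkene between C1 and C2 should repay part of that cost. So the step should run uphill overall. The barrier should stand above that reaction energy, since the carbon-sulfur bond would have to lengthen before the new pi bond could develop. The alkyl groups on C1 and C2 should help a little.

Now I want numbers. What follows is electronic energy at ωB97M-V/def2-TZVP on geometries from B3LYP-D3(BJ)/def2-SVP in the gas phase, with each barrier counted from the reactant at its lowest located minimum, wherever nothing else is named. The saddle point has a barrier of 33.3 kcal/mol at ωB97M-V/def2-TZVP//B3LYP-D3(BJ)/def2-SVP in the gas phase, in electronic energy, above the reactant at its lowest located minimum. The blind forecast of 27.0 kcal/mol for the barrier in electronic energy above the reactant at its lowest located minimum at ωB97M-V/def2-TZVP//B3LYP-D3(BJ)/def2-SVP in the gas phase turned out 6.3 kcal/mol too low.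

I move the zero next. The path has its own reactant end. The same saddle point shows a barrier of 33.1 kcal/mol at ωB97M-V/def2-TZVP//B3LYP-D3(BJ)/def2-SVP in the gas phase, in electronic energy, above the minimum at the reactant end of the path.

Now I change the method. Keeping the structures of the saddle point and of the minima on both sides as B3LYP-D3(BJ)/def2-SVP gave them, the barrier in electronic energy above the reactant at its lowest located minimum in the gas phase is 24.9 kcal/mol at B3LYP-D3(BJ)/def2-SVP, 23.6 kcal/mol at B3LYP/6-31G(d), 31.2 kcal/mol at M06-2X/6-31G(d), 31.1 kcal/mol at ωB97X-D/def2-SVP and 33.3 kcal/mol at ωB97M-V/def2-TZVP. I go through the shifts one by one. To begin, with B3LYP-D3(BJ)/def2-SVP as the reference, B3LYP/6-31G(d)//B3LYP-D3(BJ)/def2-SVP gives a barrier, counted from the reactant at its lowest located minimum, that is 1.3 kcal/mol lower, in electronic energy in the gas phase. Next, with B3LYP-D3(BJ)/def2-SVP as the reference, M06-2X/6-31G(d)//B3LYP-D3(BJ)/def2-SVP gives a barrier, counted from the reactant at its lowest located minimum, that is 6.3 kcal/mol higher, in electronic energy in the gas phase. Then, with B3LYP-D3(BJ)/def2-SVP as the reference, ωB97X-D/def2-SVP//B3LYP-D3(BJ)/def2-SVP gives a barrier, counted from the reactant at its lowest located minimum, that is 6.2 kcal/mol higher, in electronic energy in the gas phase.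

Last, I put a continuum around the molecule. There are two media, with two models each. Going from the gas phase to a conductor-like polarizable continuum model of toluene at B3LYP-D3(BJ)/def2-SVP, in electronic energy, moves the barrier, counted from the reactant at its lowest located minimum, by 0.2 kcal/mol: the two values count as about the same. With the second model, going from the gas phase to the SMD (solvation model based on density) continuum model of toluene at B3LYP-D3(BJ)/def2-SVP, in electronic energy, moves the barrier, counted from the reactant at its lowest located minimum, by 0.5 kcal/mol: the two values count as about the same. Now the other medium. Going from the gas phase to a conductor-like polarizable continuum model of acetonitrile at B3LYP-D3(BJ)/def2-SVP, in electronic energy, moves the barrier, counted from the reactant at its lowest located minimum, by 0.4 kcal/mol: the two values count as about the same. With its second model, going from the gas phase to the SMD (solvation model based on density) continuum model of acetonitrile at B3LYP-D3(BJ)/def2-SVP, in electronic energy, moves the barrier, counted from the reactant at its lowest located minimum, by 0.5 kcal/mol: the two values count as about the same.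

That leaves where the step leads. The path ends with a 26.0 kcal/mol reaction energy at ωB97M-V/def2-TZVP//B3LYP-D3(BJ)/def2-SVP in the gas phase, in electronic energy, between the minima at the two ends of the path. The geometry's own method gives a 20.1 kcal/mol reaction energy at B3LYP-D3(BJ)/def2-SVP in the gas phase, in electronic energy, between the minima at the two ends of the path. The two species show a 22.0 kcal/mol reaction energy at ωB97M-V/def2-TZVP//B3LYP-D3(BJ)/def2-SVP in the gas phase, in electronic energy, between the reactant and the product, each at its lowest located minimum. The blind forecast of 10.0 kcal/mol for the reaction energy in electronic energy between the reactant and the product, each at its lowest located minimum at ωB97M-V/def2-TZVP//B3LYP-D3(BJ)/def2-SVP in the gas phase turned out 12.0 kcal/mol too low.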